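How high is the barrier when this azide meets this alkyne, and how firmly does that number stand from one level of theory to the next?

Start with the bonds in `N#Cc1ccc([N:5]=[N+:1]=[N-:7])cc1.c1csc([C:2]#[CH:9])c1>>N#Cc1ccc(-[n:5]2[n:1][n:7][c:2](-c3cccs3)[cH:9]2)cc1`. The new bonds are N5-C9 and N7-C2: N5 is the azide nitrogen on the benzene ring that carries the cyano group, C9 is the alkyne carbon that carries the hydrogen, N7 is the outer end of the azide, and C2 is the alkyne carbon on the thiophene ring. Nothing is drawn as broken outright. C9-C2 is drawn triple in the alkyne and N1-N7 is drawn double in the azide, and both end up as bonds of the new ring. N5, N1, N7, C2 and C9 then make up a five-membered ring in the product. The step drawn here, read from left to right, is a 1,3-dipolar cycloaddition of an azide to an alkyne.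

Now to the calculation. The saddle point and the minima on both sides were optimised at B3LYP-D3(BJ)/def2-SVP, and every other level we meet is a single point on those same geometries. Two questions are open. How high does the saddle point lie, and by how much does that figure shift when the level is changed?

Before any number, one convention: energies are given in electronic energy at B3LYP-D3(BJ)/def2-SVP in the gas phase and a barrier is counted from the separated molecules, unless something else is named. The climb from azide and alkyne comes to a 13.9 kcal/mol barrier at B3LYP-D3(BJ)/def2-SVP in the gas phase, in electronic energy, above the separated molecules. For the step as a whole, the calculation has a reaction energy of -70.1 kcal/mol at B3LYP-D3(BJ)/def2-SVP in the gas phase, in electronic energy, between the separate, relaxed molecules of the two sides.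

Take the dispersion term away from those same structures. The climb is then a 19.7 kcal/mol barrier at B3LYP/def2-SVP//B3LYP-D3(BJ)/def2-SVP in the gas phase, in electronic energy, above the separated molecules, and the step as a whole has a reaction energy of -64.0 kcal/mol at B3LYP/def2-SVP//B3LYP-D3(BJ)/def2-SVP in the gas phase, in electronic energy, between the separate, relaxed molecules of the two sides. At B3LYP-D3(BJ)/def2-SVP, in electronic energy, the D3(BJ) dispersion term lowers the barrier, counted from the separated molecules, by 5.8 kcal/mol.

The next pair of single points shares one functional and differs in basis set. The first of the pair gives a 20.1 kcal/mol barrier at M06-2X/6-311+G(d,p)//B3LYP-D3(BJ)/def2-SVP in the gas phase, in electronic energy, above the separated molecules, and for the whole step a reaction energy of -69.5 kcal/mol at M06-2X/6-311+G(d,p)//B3LYP-D3(BJ)/def2-SVP in the gas phase, in electronic energy, between the separate, relaxed molecules of the two sides. From B3LYP-D3(BJ)/def2-SVP to M06-2X/6-311+G(d,p)//B3LYP-D3(BJ)/def2-SVP the barrier, counted from the separated molecules, rises by 6.2 kcal/mol; both barriers are in electronic energy in the gas phase.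

With the other basis set, the saddle point stands at a 22.6 kcal/mol barrier at M06-2X/def2-TZVP//B3LYP-D3(BJ)/def2-SVP in the gas phase, in electronic energy, above the separated molecules, and the whole step has a reaction energy of -67.2 kcal/mol at M06-2X/def2-TZVP//B3LYP-D3(BJ)/def2-SVP in the gas phase, in electronic energy, between the separate, relaxed molecules of the two sides. From B3LYP-D3(BJ)/def2-SVP to M06-2X/def2-TZVP//B3LYP-D3(BJ)/def2-SVP the barrier, counted from the separated molecules, rises by 8.7 kcal/mol; both barriers are in electronic energy in the gas phase.

A last functional remains, on the basis set of the first of that pair. Here the climb is a 19.8 kcal/mol barrier at ωB97X-D/6-311+G(d,p)//B3LYP-D3(BJ)/def2-SVP in the gas phase, in electronic energy, above the separated molecules, and the whole step has a reaction energy of -71.2 kcal/mol at ωB97X-D/6-311+G(d,p)//B3LYP-D3(BJ)/def2-SVP in the gas phase, in electronic energy, between the separate, relaxed molecules of the two sides. From B3LYP-D3(BJ)/def2-SVP to ωB97X-D/6-311+G(d,p)//B3LYP-D3(BJ)/def2-SVP the barrier, counted from the separated molecules, rises by 5.9 kcal/mol; both barriers are in electronic energy in the gas phase.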